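`c1co[c:2]([N+:3]#[C-:9])n1`

Two bonds are at stake: C2-C9 has to form and C2-N3 has to break. Both concern the same ring carbon, C2. In the reactant `[C-:9]#[N+:3][c:2]1ncco1` that carbon carries N3, which bears a formal positive charge and is joined by a triple bond to C9, which bears a formal negative charge. In the product `[N:3]#[C:9][c:2]1ncco1` C2 carries C9, and N3 stands at the end of the chain as the nitrogen of a cyano group, with both formal charges gone. The two atoms N3 and C9 stay joined, and the link between them is drawn as a triple bond in both structures. Set side by side, the two structures show the group on C2 turned round. The five-membered ring, with one oxygen and one nitrogen, is drawn alike in both molecules. C2 stands between these two ring atoms.

A drawing of the two ends says what has to happen and leaves open how it happens, and a careful reader wants the terms fixed in advance. What follows is electronic energy at B3LYP-D3(BJ)/def2-SVP in the gas phase wherever nothing else is named, with each barrier counted from the minimum at the reactant end of the path. Bond orders are Wiberg bond orders in the IAO basis.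

Three things then have to be known, and the drawings settle none of them. How high does the energy stand at the transition state? Where on the path does that transition state lie? And do C2-C9 and C2-N3 change together or one after the other?

The only honest way to find out is to follow the path from the reactant end. The atom to watch is C2, with its two partners C9 and N3, and the quantities to watch are the two distances and the two bond orders. 51% into the stretch of the path in which the bonds change, the electronic energy at B3LYP-D3(BJ)/def2-SVP in the gas phase stands at 37.2 kcal/mol above the minimum at the reactant end of the path; C2-C9 is 1.65 Å long (bond order 0.57), C2-N3 is 1.55 Å long (0.69).

A single point settles little about sequence. Each bond has its own midpoint of change, and each midpoint has to be known separately. C2-C9 is half changed at 50% of the stretch of the path in which the bonds change, and C2-N3 is half changed at 60% of that stretch. Is there any break in the course of these changes? Along the path the bonds change in one stage.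

Next comes the summit, and the question of its place. The transition state comes at 68% of the stretch of the path in which the bonds change. Does the state of the bonds at that place point toward the reactant end or the product end? Judged by how far the bond changes have come, the transition state is late.

How high, then, is that summit? The climb comes out as a 40.1 kcal/mol barrier in electronic energy above the minimum at the reactant end of the path at B3LYP-D3(BJ)/def2-SVP in the gas phase. A sceptic asks for a second reckoning on the same geometry, and the calculation has a 36.7 kcal/mol barrier in electronic energy above the minimum at the reactant end of the path at ωB97M-V/def2-TZVP//B3LYP-D3(BJ)/def2-SVP in the gas phase.

One place remains to inspect, the product end of the stretch, where the question is what C2 still holds of N3 and how the new bond to C9 stands. 98% into the stretch of the path in which the bonds change, the electronic energy at B3LYP-D3(BJ)/def2-SVP in the gas phase stands at 23.5 kcal/mol above the minimum at the reactant end of the path; C2-C9 is 1.47 Å long (bond order 0.98), C2-N3 is 2.16 Å long (0.06).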